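Study notes, one step, groups first. In `C=[C:2](C)[CH:1]([OH:6])[C:3](C(C)C)=[O:5]>>C=[C:2](C)[C:3](C(C)C)([OH:5])[CH:1]=[O:6]` the reactant is an alpha-hydroxy ketone. C3 is the carbonyl carbon, double-bonded to O5 and carrying an isopropyl group. Its neighbour C1 carries one hydrogen, the hydroxyl oxygen O6 with its hydrogen H6, and the alkene carbon C2. C2 in turn bears a methyl group and a terminal methylene. A class here gathers steps in which the same bonds change; in this step a carbon-carbon bond forms, a hydrogen-oxygen bond forms, a carbon-carbon bond breaks, a hydrogen-oxygen bond breaks, a carbon-oxygen single bond becomes a double bond and a carbon-oxygen double bond becomes a single bond; its fellow members are steps that start from one molecule, from two public data sets, recomputed here. The sorting looks at the changing bonds and at which of them share an atom, at nothing beyond in the molecule; the members hold up to 10 non-hydrogen atoms. Reactant and product are isomers, the same atoms in a new connection. Start with the carbon skeleton: C2 is bonded to C1 on the left of the arrow and to C3 on the right. C1-C2 breaks and C3-C2 forms in the same step. Then the hydrogen: H6 sits on O6 on the left and on O5 on the right, where the O6-H6 bond breaks and the O5-H6 bond forms. Two bonds form and two break, and the remaining changes are between carbon and oxygen: C1-O6 rises to a double bond, C3-O5 drops to a single bond. At the saddle point the reacting atoms form a ring of six atoms, running C1, C2, C3, O5, H6, O6 and back to C1. New in the product, `C=[C:2](C)[C:3]([OH:5])([CH:1]=[O:6])C(C)C`, is an aldehyde group at C1, with O6 as its carbonyl oxygen, and a tertiary alcohol centre at C3, bearing the hydroxyl O5, the isopropyl group, C1 and the alkene carbon C2. Counted from the minimum at the reactant end of the path: electronic energies, gas phase, geometries from B3LYP-D3(BJ)/def2-SVP throughout. This step's barrier reads 44.1 kcal/mol at B3LYP/def2-SVP and 43.6 kcal/mol at B3LYP-D3(BJ)/def2-SVP, a move by -0.5 kcal/mol. That move has a median of -0.9 kcal/mol in its class (178 steps computed alike) and runs from -1.9 kcal/mol to 0.0 kcal/mol in eight of ten: this step lies inside that span. The class's median move, -0.9 kcal/mol, is smaller than the allowance, so it is the allowance that counts; take the barrier at B3LYP/def2-SVP of a next step computed alike and add the median of its class; the barrier at B3LYP-D3(BJ)/def2-SVP should lie within 1.0 kcal/mol of that: it held in eight of ten or more of these steps. This step itself: 44.1 kcal/mol at B3LYP/def2-SVP against 43.6 kcal/mol at B3LYP-D3(BJ)/def2-SVP, 0.5 kcal/mol apart; with the median added 43.2 kcal/mol, 0.4 kcal/mol apart: within the allowance. This step belongs to the 178 steps counted.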